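Four quinones meet one chlorinated diene here, and the groups on or next to the reacting atoms can be read from the drawing of the bromo member, `Cl[C:5]([CH:3]=[CH2:7])=[CH2:8].O=C1C=C(Br)C(=O)[CH:1]=[CH:6]1>>O=C1C=C(Br)C(=O)[C@@H:1]2[CH2:7][CH:3]=[C:5](Cl)[CH2:8][C@H:6]12`. On the diene `Cl[C:5]([CH:3]=[CH2:7])=[CH2:8]`, C7 and C8 are the two methylene ends, C3 bears one hydrogen, and C5 bears the chlorine atom. The chlorine therefore stands on the inner carbon bonded to C8. On the quinone `O=C1C=C(Br)C(=O)[CH:1]=[CH:6]1`, C1 and C6 each bear one hydrogen, and each is bonded to a ring carbonyl carbon. The bromine stands on neither of them. It sits on the ring carbon beyond the carbonyl attached to C1. The other side of the ring, reached from C6 through its own carbonyl, ends in a carbon that bears one hydrogen. Counted along the ring, two bonds lead from the substituted carbon to C1 through the carbonyl carbon, and three bonds lead to C6 either way round.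

The fluoro member has the quinone `O=C1[CH:6]=[CH:1]C(=O)C(F)=C1`, the methylthio member has `CSC1=CC(=O)[CH:6]=[CH:1]C1=O`, and the chloro member has `O=C1[CH:6]=[CH:1]C(=O)C(Cl)=C1`. In each of them the group occupies that same place relative to C1 and C6, and the diene is unchanged. By the atom attached to the ring, the members fall into two sets. The bromo, fluoro and chloro members carry a single halogen atom on that ring carbon, while the methylthio member carries a sulfur atom that bears a methyl group in turn.

All four reactions join the same pairs of atoms. C7-C1 and C8-C6 form, and the reacting atoms make a ring of six atoms at the transition state. Each new bond links a methylene end of the diene to a hydrogen-bearing carbon of the quinone. The product of the bromo member is `O=C1C=C(Br)C(=O)[C@@H:1]2[CH2:7][CH:3]=[C:5](Cl)[CH2:8][C@H:6]12`. In the drawing, C3-C5 rises to a double bond, C7-C3 and C5-C8 each drop to a single bond, and C1-C6 drops to a single bond. The ring double bond that carries the varied group is drawn alike on both sides.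

The forecaster reasoned that the electron poverty of the quinone would drive the reaction. It argued that a remote group would act in two opposing ways. Pulling density through the framework should make the quinone a better acceptor and lower the barrier. Pushing lone pairs into the conjugated enedione should raise it. Bromine was expected to donate the least of the halogens while still withdrawing, and it should therefore give the lowest barrier. Chlorine was expected to donate somewhat more, and its quinone should be slightly less reactive. The forecaster judged that fluorine would withdraw the most and also donate the most effectively, and that its net activation would be weaker than that of bromine or chlorine. The methylthio group was expected to act as a genuine donor and should raise the barrier above all three halogens. The forecaster expected that the barriers would rise from bromo through chloro and fluoro to methylthio.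

What follows is electronic energy at ωB97M-V/def2-TZVP on geometries from B3LYP-D3(BJ)/def2-SVP in the gas phase, with each barrier counted from the separated molecules, wherever nothing else is named. The blind forecast that the barriers would rise in the order the bromo member, the chloro member, the fluoro member and the methylthio member stays open: the calculation does not settle it: in rising order of the barrier in electronic energy above the separated molecules at ωB97M-V/def2-TZVP//B3LYP-D3(BJ)/def2-SVP in the gas phase: the methylthio member, 12.9 kcal/mol, and the bromo member, 13.0 kcal/mol, and the chloro member, 13.1 kcal/mol, and the fluoro member, 13.4 kcal/mol, about the same. Those four barriers have a range of 0.5 kcal/mol between the lowest and the highest value of the barrier in electronic energy above the separated molecules at ωB97M-V/def2-TZVP//B3LYP-D3(BJ)/def2-SVP in the gas phase in the series.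

The functional behind the geometries supplies a second set of barriers. It gives a 5.8 kcal/mol barrier in electronic energy above the separated molecules at B3LYP-D3(BJ)/def2-SVP in the gas phase for the bromo member. Beside that stands a 6.4 kcal/mol barrier in electronic energy above the separated molecules at B3LYP-D3(BJ)/def2-SVP in the gas phase for the fluoro member. With sulfur on the ring in place of a halogen comes a 5.4 kcal/mol barrier in electronic energy above the separated molecules at B3LYP-D3(BJ)/def2-SVP in the gas phase for the methylthio member. Then there is a 6.0 kcal/mol barrier in electronic energy above the separated molecules at B3LYP-D3(BJ)/def2-SVP in the gas phase for the chloro member. Over the series this set has a range of 1.0 kcal/mol between the lowest and the highest value of the barrier in electronic energy above the separated molecules at B3LYP-D3(BJ)/def2-SVP in the gas phase in the series.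

Does the reaction energy differ from member to member? In rising order of the reaction energy in electronic energy between the separate, relaxed molecules of the two sides at ωB97M-V/def2-TZVP//B3LYP-D3(BJ)/def2-SVP in the gas phase: the fluoro member, -46.0 kcal/mol, and the bromo member, -45.9 kcal/mol, and the chloro member, -45.9 kcal/mol, about the same; the methylthio member, -42.8 kcal/mol.

Next comes the geometry at the saddle point, where the two forming bonds can be set against each other. C7-C1 at the transition state of the bromo member, 2.28 Å, is longer than C8-C6, 2.21 Å, and C7-C1 at the transition state of the fluoro member, 2.31 Å, is longer than C8-C6, 2.19 Å. C8-C6 at the transition state of the methylthio member, 2.21 Å, is shorter than C7-C1, 2.29 Å, and C8-C6 at the transition state of the chloro member, 2.21 Å, is shorter than C7-C1, 2.28 Å.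

How far have these bonds changed by that point? By bond order is meant the Wiberg bond order in the IAO basis, at B3LYP-D3(BJ)/def2-SVP. C7-C1 has made 32% of its change in bond order at the transition state of the bromo member, and C8-C6 has made 37% of its change in bond order. C7-C1 has made 30% of its change in bond order at the transition state of the fluoro member, and C8-C6 has made 38% of its change in bond order. On average the two forming bonds stand at 34% of their change in bond order at the transition state of the methylthio member, and on average the two forming bonds stand at 34% of their change in bond order at the transition state of the chloro member.

The evenness of the two bonds has its own measure, and the calculation assigns a synchronicity of 0.93 at the transition state of the bromo member and a synchronicity of 0.89 at the transition state of the fluoro member. The remaining pair consists of a synchronicity of 0.91 at the transition state of the methylthio member and a synchronicity of 0.92 at the transition state of the chloro member. As for the place of the saddle point along the path, the transition state is early in all four members.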